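`N[C:3]12C[CH:7]([CH:4]=[N:2]1)[CH2:9][CH2:1]2`

Two bonds have to break here, C7-C9 and C3-C1. They are the two links that hold the two-carbon bridge C9-C1 onto the bicyclic amine `N[C:3]12C[CH:7]([CH:4]=[N:2]1)[CH2:9][CH2:1]2`. Once both are gone, C1-C9 rises to a double bond and leaves as ethylene, `C=C`. In what stays behind, C3-N2 rises to a double bond, C4-N2 drops to a single bond, and C7-C4 rises to a double bond. The remaining piece is the five-membered ring `N[C:3]1=[N:2][CH:4]=[CH:7]C1`, with the amino group still on C3. The whole step reads `N[C:3]12C[CH:7]([CH:4]=[N:2]1)[CH2:9][CH2:1]2>>N[C:3]1=[N:2][CH:4]=[CH:7]C1.[CH2:9]=[CH2:1]`.

At the saddle point the reacting atoms form a ring of five atoms. That saddle point, and the minima on both sides of it, were optimised at B3LYP-D3(BJ)/def2-SVP in the gas phase. Every other level named below is a single point on those same structures.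

As somebody who makes molecules, I have plain questions. How high is the climb to throw out ethylene? How much does that number move when the level is changed? What does the step cost between its two ends?

A word on bookkeeping comes before any number: unless something else is named, an energy here is an electronic energy at B3LYP-D3(BJ)/def2-SVP in the gas phase, and a barrier is counted from the minimum at the reactant end of the path.

Now the climb itself. For this loss of ethylene, with the saddle point and the minima on both sides kept as optimised at B3LYP-D3(BJ)/def2-SVP, the barrier in electronic energy above the minimum at the reactant end of the path in the gas phase comes to 40.6 kcal/mol at B3LYP-D3(BJ)/def2-SVP, 41.3 kcal/mol at B3LYP/def2-SVP, 45.1 kcal/mol at M06-2X/def2-TZVP and 48.5 kcal/mol at ωB97M-V/def2-TZVP.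

Next, the energy between the two ends of the path. The geometry's own level gives a reaction energy in electronic energy between the minima at the two ends of the path at B3LYP-D3(BJ)/def2-SVP in the gas phase that comes to 18.7 kcal/mol. Leaving the dispersion term out gives a reaction energy in electronic energy between the minima at the two ends of the path at B3LYP/def2-SVP//B3LYP-D3(BJ)/def2-SVP in the gas phase that comes to 15.9 kcal/mol. The third level in the row yields a reaction energy in electronic energy between the minima at the two ends of the path at M06-2X/def2-TZVP//B3LYP-D3(BJ)/def2-SVP in the gas phase that comes to 20.3 kcal/mol. The fourth returns a reaction energy in electronic energy between the minima at the two ends of the path at ωB97M-V/def2-TZVP//B3LYP-D3(BJ)/def2-SVP in the gas phase that comes to 23.0 kcal/mol.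

What remains is the movement of the barrier against the geometry's own level, taken in the same order. On the dispersion term, at B3LYP-D3(BJ)/def2-SVP, in electronic energy, the D3(BJ) dispersion term moves the barrier, counted from the minimum at the reactant end of the path, by 0.6 kcal/mol, which counts as about the same. For the next level in the row, going from B3LYP-D3(BJ)/def2-SVP to M06-2X/def2-TZVP//B3LYP-D3(BJ)/def2-SVP, in electronic energy in the gas phase, raises the barrier, counted from the minimum at the reactant end of the path, by 4.5 kcal/mol. And for the remaining one, going from B3LYP-D3(BJ)/def2-SVP to ωB97M-V/def2-TZVP//B3LYP-D3(BJ)/def2-SVP, in electronic energy in the gas phase, raises the barrier, counted from the minimum at the reactant end of the path, by 7.9 kcal/mol.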